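Bonds to make and break in `CCOc1cc[n:4]cc1.C[C:7]1(C(F)(F)F)[O:5][O:9]1>>CCOc1cc[n+:4]([O-:5])cc1.C[C:7](C(F)(F)F)=[O:9]`: N4-O5 forms, O5-O9 and O5-C7 break.

The step drawn here, read from left to right, is an oxidation of a pyridine at nitrogen to its N-oxide by a dioxirane.

On the left, the pyridine is a six-membered ring with N4 as its one nitrogen, and an ethoxy group sits on the ring carbon opposite N4. N4 has two ring carbons as neighbours and carries no formal charge. The other partner, the dioxirane, is a three-membered ring of C7, O5 and O9. O5 and O9 are joined to each other, and each is also joined to C7. C7 carries a methyl group and a trifluoromethyl group beside its two ring oxygens.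

On the right, O5 has passed from the dioxirane to N4. The pyridine side ends as its oxide: N4 has three neighbours, the two ring carbons and O5, and bears a formal plus charge. O5 bears the formal minus charge and has N4 as its one neighbour. The dioxirane side ends as a ketone, methyl trifluoromethyl ketone, and its three-membered ring is gone. O9-C7 rises to a double bond, the carbonyl of that ketone. C7 ends with three neighbours: the methyl carbon, the trifluoromethyl carbon and O9.

By reaction energy is meant the difference between the separate, relaxed molecules of the two sides; electronic energies in the gas phase are used throughout; one set of geometries, optimised at B3LYP-D3(BJ)/def2-SVP, serves both levels.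

This step's reaction energy is -31.3 kcal/mol at B3LYP-D3(BJ)/def2-SVP and -25.0 kcal/mol at ωB97M-V/def2-TZVP, a shift of +6.3 kcal/mol.

Within the class, over 36 counted steps, the shift has a median of +6.8 kcal/mol, eight of ten from +6.2 kcal/mol to +7.7 kcal/mol; among those counted, this step lies inside that span.

Given a further step of the class, its reaction energy at B3LYP-D3(BJ)/def2-SVP plus 6.8 kcal/mol stands for the one at ωB97M-V/def2-TZVP, allowing 0.9 kcal/mol, that span's farthest reach from its median; the margin tells how well the one level can stand in for the other in this class, not how accurate either is.

On this step: -31.3 kcal/mol plus 6.8 kcal/mol gives -24.5 kcal/mol; the calculation at ωB97M-V/def2-TZVP has -25.0 kcal/mol, 0.5 kcal/mol away, inside the margin; if the 6.8 kcal/mol is left out, the gap comes to 6.3 kcal/mol.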